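Notes to self on the step `[H]/[N:6]=[C:1](\C)[CH:3](N)[O:7]O>>C[C:1]1([O:7]O)[NH:6][CH:3]1N`.

On seeing the structures, the forecaster pictured a rearrangement in which everything would happen at once. What the drawings show is this. The reactant `[H]/[N:6]=[C:1](\C)[CH:3](N)[O:7]O` has an imine whose carbon C1 carries a methyl group. Next to it sits C3, which carries an amino group and the hydroperoxy group through O7. In the product `C[C:1]1([O:7]O)[NH:6][CH:3]1N` the atoms C1, C3 and N6 make a three-membered ring, and the hydroperoxy group now stands on C1. So C3-N6 forms, C1-O7 forms, and C3-O7 breaks.

The forecaster reasoned that O7 would have to bridge C1 and C3 on its way across. It reasoned that the amino group on C3 could push electron density toward C3 as the carbon-oxygen bond stretches, and that this should ease the departure of the hydroperoxy group. The forecaster judged the imine nitrogen a decent internal nucleophile, but it thought that closing a three-membered ring should cost energy along the way. The forecaster argued that the hydroperoxy group would leave poorly when unprotonated. It thought that the lack of any surrounding medium should keep the transition state covalent and tight. A shift of an oxygen-bound group across a carbon-carbon bond, joined to such a ring closure, was expected to give a barrier above that of ordinary bimolecular substitutions.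

On geometry, the forecaster assumed that the bridging oxygen would stand roughly equally distant from C1 and C3, and that the forming C1-O7 contact should therefore still be stretched. The forecaster thought that C3-N6 should be moderately advanced, since the two atoms would start from a short separation. Making and breaking were expected to be roughly balanced, so the forecaster guessed a central transition state.

Now to the calculated path, geometry before energy. At the saddle point the reacting atoms C1, C3, N6 and O7 form a ring of four atoms. For the ring-closing contact the optimised saddle point has C3-N6 measuring 2.25 Å at the transition state, against C3-N6 measuring 1.51 Å at the product end of the path. The blind forecast of 1.85 Å for C3-N6 at the transition state was 0.40 Å too short.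

Next the migrating oxygen. On the side where it arrives, the structure shows C1-O7 measuring 1.60 Å, and the path ends with C1-O7 measuring 1.41 Å at the product end of the path. As to that distance, the blind forecast of 1.95 Å for C1-O7 at the transition state was 0.35 Å too long. On the side that O7 leaves, the numbers are C3-O7 measuring 1.42 Å at the reactant end of the path and C3-O7 measuring 2.25 Å at the transition state. So O7 stands closer to C1 than to C3 at the saddle point, against the guess of roughly equal distances.

How far has each bond come? A convention for later reading: by bond order is meant the Wiberg bond order in the IAO basis, by charge the IAO charge, at B3LYP-D3(BJ)/def2-SVP. Bond by bond, C3-O7 has covered 86% of the way to its product bond order at the transition state, and C1-O7 has covered 66% of the way to its product bond order. For the ring closure, C3-N6 has covered 17% of the way to its product bond order. Breaking thus runs ahead of making, where the forecaster had expected a rough balance. The imine bond itself appears as C1-N6 with a bond order of 1.27. On average the three forming and breaking bonds stand at 56% of their change in bond order. Where the saddle point lies on the path: the blind forecast that the transition state would be central holds: the saddle point is central.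

A side note on charges at nitrogen: the calculation has N6 with a charge of -0.42 e at the reactant end of the path and N6 with a charge of -0.66 e at the transition state.

Finally the energies. Convention: unless something else is named, an energy here is an electronic energy at ωB97M-V/def2-TZVP on geometries from B3LYP-D3(BJ)/def2-SVP in the gas phase, and a barrier is counted from the minimum at the reactant end of the path. Between the two ends the calculation finds a reaction energy in electronic energy between the minima at the two ends of the path at ωB97M-V/def2-TZVP//B3LYP-D3(BJ)/def2-SVP in the gas phase that comes to 19.1 kcal/mol. The climb to the saddle point comes out as a barrier in electronic energy above the minimum at the reactant end of the path at ωB97M-V/def2-TZVP//B3LYP-D3(BJ)/def2-SVP in the gas phase that comes to 51.1 kcal/mol. The blind forecast of 40.0 kcal/mol for the barrier in electronic energy above the minimum at the reactant end of the path at ωB97M-V/def2-TZVP//B3LYP-D3(BJ)/def2-SVP in the gas phase was 11.1 kcal/mol too low.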